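Look at what sits on the reacting atoms in this reaction: `CC(=O)N(C)[C:6](/[CH:3]=[N:2]/C)=[N+:4]=[N-:1]>>CC(=O)N(C)[c:6]1[cH:3][n:2](C)[n:1][n:4]1`. Start at C6, the carbon of the diazo group. It carries three things: the diazo nitrogens N4 and N1 in a row, a nitrogen bearing a methyl and an acetyl group, and the imine carbon C3. Next door, C3 holds one hydrogen and a double bond to N2, and N2 bears a methyl group. What do the formal charges tell you? N4 is drawn with a plus and N1 with a minus, both inside the diazo group, while N2 has none.

Now put the two sides of the arrow next to each other. Does anything leave? Nothing does: every atom on the left reappears on the right, both diazo nitrogens included, so the product is an isomer of the reactant. Which new bond do you need? Just one, N2-N1, joining the terminal nitrogen of the diazo group to the imine nitrogen. Count along the chain from N1 through N4, C6 and C3 to N2: that makes five atoms, so this bond closes a five-membered ring, the triazole on the right. No bond breaks as drawn. Trace the double bonds you can draw in that ring: C3-C6 rises to a double bond, and N2-C3 and C6-N4 drop to single bonds. The nitrogen with the acetyl and methyl groups stays on C6, and the methyl group on N2 ends up on a ring nitrogen. The formal charges are gone on the right.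

So how high is the saddle point on the way from the open chain to the ring? Each number in a solvent rests on single points at the gas-phase geometries, in electronic energy at B3LYP-D3(BJ)/def2-SVP, and is set against the gas phase; the barrier is counted from the minimum at the reactant end of the path; up to 0.5 kcal/mol counts as about the same. For this ring closure, the calculation finds a barrier of 6.0 kcal/mol in the gas phase. With the conductor-like model, acetonitrile raises the barrier by 0.2 kcal/mol; toluene raises it by 0.1 kcal/mol: both count as about the same as in the gas phase. With SMD, acetonitrile lowers the barrier by 0.3 kcal/mol; toluene lowers it by 0.4 kcal/mol: both count as about the same as in the gas phase. Which of the two continuum models is used, the conductor-like one or SMD, moves the barrier by no more than 0.5 kcal/mol for either solvent. The charges are IAO charges. The labelled atoms are N1 and N4 of the diazo group, C6 that carries it, and C3 and N2 of the imine; at them N2-N1 forms, C3-C6 rises to a double bond, N2-C3 and C6-N4 drop to single bonds, and N4-N1 is drawn double on both sides. Signs aside, the labelled atoms bear 0.19 e less charge at the transition state than at the reactant end of the path. Of every 100 steps computed alike whose labelled atoms bear over 0.10 e less charge, signs aside, at the transition state, acetonitrile in the conductor-like model lowers the barrier in 31, leaves it about the same in 35 and raises it in 34: this step is one of the 35 with about the same barrier; in SMD acetonitrile leaves this step's barrier about the same.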